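Student: How does this open chain turn into a ring, and what does the closure cost?

Tutor: At the top of the climb, how close have the two chain ends come? Begin with the drawing: `N#Cc1ccc([C:3]#[N+:9][CH-:1][C:4](C#N)=[CH2:6])cc1>>N#Cc1ccc([C:3]2=[N:9][CH:1]=[C:4](C#N)[CH2:6]2)cc1`.

As drawn, from left to right, this step is a 1,5-electrocyclisation of a C-vinyl nitrile ylide.

Read the left side atom by atom. C3 carries a para-cyanophenyl group and is drawn with a triple bond to N9. N9 bears a formal plus charge, and its neighbour C1 bears a formal minus charge and one hydrogen. C1 is joined to C4, which carries a cyano group and a double bond to the methylene end, C6.

The product on the right holds a five-membered ring and no formal charges. C3-C6 is the new bond that closes it. In the same step, C4-C6 drops to a single bond and C1-C4 rises to a double bond, while C3-N9 is drawn double on the right.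

That leaves three questions. What is the distance across the closing gap at the saddle point? How far have the bonds changed there? Does charge move at the two ends of the new bond?

The optimised structures have C3-C6 at 2.46 Å at the transition state and C3-C6 at 1.51 Å at the product end of the path.

For the next two questions we need a convention: the bond orders are of Wiberg's kind, in the IAO basis and the charges are IAO charges, at B3LYP-D3(BJ)/def2-SVP. The new bond stands at a bond order of 0.32 for C3-C6 at the transition state, and C3-C6 has made 24% of its change in bond order. Along the chain, the calculation has a bond order of 1.26 for C1-C4 and a bond order of 1.51 for C4-C6. Nearer the nitrogen it has a bond order of 1.87 for C3-N9 and a bond order of 1.42 for C1-N9.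

Now the two ends of the new bond. The path opens with C3 with a charge of -0.01 e at the reactant end of the path and C6 with a charge of -0.27 e. Beside these stand C3 with a charge of 0.05 e at the transition state and C6 with a charge of -0.31 e.

Where does that place the saddle point between the two ends? This is an early transition state. Is there any halt on the way? The path runs in one stage.

That brings us to your question of cost. For the energies, unless the sentence names something else, read every energy as free energy (low modes after Grimme, 1 atm) at ωB97X-D/def2-SVP on geometries from B3LYP-D3(BJ)/def2-SVP in the gas phase and every barrier as measured from the minimum at the reactant end of the path. The calculation gives a barrier of 11.6 kcal/mol above the minimum at the reactant end of the path, in free energy (low modes after Grimme, 1 atm) at ωB97X-D/def2-SVP//B3LYP-D3(BJ)/def2-SVP in the gas phase. And where does the step end? The ring closes with a reaction energy that comes to -50.5 kcal/mol between the minima at the two ends of the path, in free energy (low modes after Grimme, 1 atm) at ωB97X-D/def2-SVP//B3LYP-D3(BJ)/def2-SVP in the gas phase.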